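The bonds to be made and broken stand in the step `COC(=O)C[CH2:3][C:5](=O)[CH:6]=[N+:1]=[N-:4]>>COC(=O)C[CH2:3][CH:6]=[C:5]=O.[N:1]#[N:4]`. C3-C6 forms. C3-C5 breaks. C6-N1 breaks.

As drawn, from left to right, this step is a Wolff rearrangement.

What is the molecule on the left? It is a diazo ketone that also carries a methyl ester group. From the ester carbonyl carbon a chain of two methylene carbons, the second of them C3, runs to the ketone carbon C5. C5 holds a double bond to oxygen and single bonds to C3 and C6. C6 bears one hydrogen and a double bond to N1, which has a formal positive charge and is double-bonded in turn to N4, which has a formal negative charge.

What stands on the right? Two separate molecules. One is a ketene with the same methyl ester group and the same two methylene carbons: C3 is bonded to C6, which bears one hydrogen, and C5 has C6 and oxygen as its two partners. The other is dinitrogen, with no formal charge on N1 or N4.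

Which atoms stay joined while their bond changes? C5-C6 rises to a double bond, and N1-N4 rises to a triple bond.

By reaction energy is meant the difference between the separate, relaxed molecules of the two sides; the geometries come from B3LYP-D3(BJ)/def2-SVP and stay the same at both levels; all energies are electronic energies in the gas phase. This step's reaction energy reads -20.7 kcal/mol at B3LYP-D3(BJ)/def2-SVP and -31.6 kcal/mol at ωB97M-V/def2-TZVP; the shift is -10.9 kcal/mol. In this class, with 110 steps counted, the median shift is -11.2 kcal/mol and eight of ten fall between -12.1 kcal/mol and -10.9 kcal/mol; this step, one of those counted, lies at the upper end of that span. Given a further step of the class, the class's rule gives its reaction energy at ωB97M-V/def2-TZVP as the one at B3LYP-D3(BJ)/def2-SVP less 11.2 kcal/mol, with a margin of 0.9 kcal/mol (how far the span above reaches from its median); the margin tells how well the one level can stand in for the other in this class, not how accurate either is. This step by the rule: -20.7 kcal/mol less 11.2 kcal/mol comes to -31.9 kcal/mol, against -31.6 kcal/mol at ωB97M-V/def2-TZVP, a gap of 0.3 kcal/mol, inside the margin.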